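`CC(=O)[N-:1][N+:2](C)=[CH2:9].C/[CH:3]=[CH:5]/C=O>>CC(=O)[N:1]1[N:2](C)[CH2:9][C@H:3](C)[C@H:5]1C=O`

`CC(=O)[N-:1][N+:2](C)=[CH2:9].CS(=O)(=O)/[CH:5]=[CH:3]/C>>CC(=O)[N:1]1[N:2](C)[CH2:9][C@H:3](C)[C@H:5]1S(C)(=O)=O`

The pair shown is made of two reactions of a single class: from left to right as drawn, a 1,3-dipolar cycloaddition of an azomethine imine to an alkene each time.

Both the formyl member and the methylsulfonyl member have the same azomethine imine on the left-hand side: it carries an acetyl group on N1, a methyl group on N2, and a methylene end, C9, doubly bonded to N2. Beside it stands a separate alkene, with a double bond between C3 and C5 and a methyl group on C3. The right-hand side of each reaction is a single molecule, a five-membered ring of two nitrogen atoms and three carbon atoms. That molecule has two bonds that the left-hand side lacks, C9-C3 and N1-C5. C9-N2 drops to a single bond, and C3-C5 drops to a single bond. The formal charges on N1 and N2 are gone. The one group that is changed is the substituent on C5: a formyl group in the formyl member, a methylsulfonyl group in the methylsulfonyl member. It is bound through its carbon atom in the formyl member and through its sulfur atom in the methylsulfonyl member. On each side of both reactions this group sits directly on C5, an atom whose bonds change: an alkene carbon on the left-hand side, the ring carbon bonded to N1 on the right-hand side.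

Either member's reaction energy is a difference between the separate, relaxed molecules of the two sides: right-hand side less left-hand side; which member has the lower, that is the more negative, reaction energy is said only for differences above 1.0 kcal/mol; only the medium changes; the reaction energies stay electronic and at B3LYP-D3(BJ)/def2-SVP; the same structures, those optimised in the gas phase, are used in both media.

The formyl member has a reaction energy of -43.8 kcal/mol in the gas phase, the methylsulfonyl member one of -56.8 kcal/mol; the two differ by 13.0 kcal/mol, with the methylsulfonyl member the lower.

The reaction energies in a conductor-like polarizable continuum model of toluene are -41.1 kcal/mol (the formyl member) and -53.1 kcal/mol (the methylsulfonyl member); the difference comes to 12.0 kcal/mol, and the lower value belongs to the methylsulfonyl member.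

Run the methylsulfonyl member's reaction forwards and the formyl member's backwards, on paper: the energy of that exchange is the methylsulfonyl member's reaction energy less the formyl member's.

The formyl member's reaction energy shifts by +2.7 kcal/mol between the gas phase and the conductor-like model of toluene; the methylsulfonyl member's shifts by +3.7 kcal/mol: the difference goes from -13.0 kcal/mol to -12.0 kcal/mol, a change of 1.0 kcal/mol.

From 146 reactions of this class 113 pairs were formed and counted: a pair's difference changes by a median of 0.5 kcal/mol, against 2.3 kcal/mol for a reaction energy alone, both as sizes; in eight pairs out of ten the change is 0.8 kcal/mol or less; of 82 pairs with a lower member in the gas phase, that member is still the lower in the conductor-like model of toluene in 75, the other one in none, and the call is too close in 7; this pair was itself counted.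

In the case of one more pair from this class, no correction is applied: the difference in the gas phase is taken over in the conductor-like model of toluene, and eight times out of ten that misses by 0.8 kcal/mol or less; the lower member stays the lower in 75 of 82 pairs that can be ranked; for a single reaction energy the median shift is 2.3 kcal/mol, two times the difference's 0.5 kcal/mol or more; what is measured is the change of medium, not the error of the continuum model.

Carried over unchanged, this pair's difference would be off by 1.0 kcal/mol, outside the 0.8 kcal/mol allowed; in the gas phase as in the conductor-like model of toluene, the lower reaction energy belongs to the methylsulfonyl member.

How often such an estimate holds was counted on some computed cases of the class; for further cases it may hold less often.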